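The forecaster had before it the two drawn structures, the list of bonds that change, and the method and medium in which the answer was wanted. It had no geometry, no energy and no bond order. The reactant is `[H]/[O+:4]=[C-:6]/[CH2:5][C:7](=O)ON`, in which C6 carries the hydroxyl oxygen O4 and is joined to the methylene carbon C5. C5 in turn holds C7, the carbonyl carbon of the ester group. The product is `NO[C:7](=O)[C:6]([OH:4])=[CH2:5]`. Reading one structure against the other, C7-C5 breaks and C7-C6 forms, so the ester carbon moves from one carbon to its neighbour. The reacting atoms C5, C6 and C7 make up a ring of three atoms at the transition state.

From these structures the forecaster reasoned that a vacant orbital on C6 should pull the migrating bond toward itself. It pictured a bridged arrangement in which C7 would be partly bonded to both neighbours at once. The forecaster thought that an acyl carbon should migrate readily. It also reasoned that the hydroxyl group on C6 would feed electron density into the carbene centre, so the climb was expected to stand above that of a carbene lacking such a group. On the shape of the saddle point the forecaster argued from the energy balance. The product was expected to be the more stable species by a wide margin, so the transition state should look like the reactant. The breaking bond was therefore expected to be only somewhat stretched, and the forming bond should still be long.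

The geometry is the place to begin with the calculation. At the start of the path it gives C7-C5 measuring 1.51 Å at the reactant end of the path, and at the other end C7-C6 measuring 1.49 Å at the product end of the path. Between these two minima the path runs in one stage, and the saddle point carries a single imaginary frequency of 576i cm-1. At that point the calculation gives lengths of 1.76 Å for C7-C6 and 1.72 Å for C7-C5 at the transition state. Within the reactive mode, of the stretching of the two forming and breaking bonds in the imaginary mode, C7-C6 makes up 64%.

Lengths alone leave open how much bonding each contact holds, and for that a definition is needed: by bond order is meant the Wiberg bond order in the IAO basis, by charge the IAO charge, at B3LYP-D3(BJ)/def2-SVP. The calculation gives C7-C6 with a bond order of 0.55 at the transition state and C7-C5 with a bond order of 0.60. Set against the whole change of each bond, C7-C6 stands at 55% of its change in bond order, and C7-C5 stands at 38% of its change in bond order. For the pair, on average the two forming and breaking bonds stand at 47% of their change in bond order. The two bonds that only alter their order are found as C6-O4 with a bond order of 1.24 and C6-C5 with a bond order of 1.29. The charge on the migrating carbon is also available: the calculation gives C7 with a charge of 0.52 e at the reactant end of the path and then C7 with a charge of 0.49 e at the transition state.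

The energies come next, and their convention is stated once: energies are given in electronic energy at ωB97M-V/def2-TZVP//B3LYP-D3(BJ)/def2-SVP in the gas phase, unless something else is named, and a barrier is counted from the minimum at the reactant end of the path. For the step as a whole the calculation gives a reaction energy of -43.5 kcal/mol in electronic energy between the minima at the two ends of the path at ωB97M-V/def2-TZVP//B3LYP-D3(BJ)/def2-SVP in the gas phase. As for the height of the saddle point and its dependence on the functional, on this one geometry the barrier in electronic energy above the minimum at the reactant end of the path in the gas phase comes to 23.0 kcal/mol at B3LYP-D3(BJ)/def2-SVP, 24.4 kcal/mol at M06-2X/def2-TZVP and 26.0 kcal/mol at ωB97M-V/def2-TZVP.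

What remains is the item-by-item comparison for this one case. On the energy of activation, the blind forecast of 20.0 kcal/mol for the barrier in electronic energy above the minimum at the reactant end of the path at ωB97M-V/def2-TZVP//B3LYP-D3(BJ)/def2-SVP in the gas phase came out 6.0 kcal/mol too low. On the bond being made, the blind forecast of 2.05 Å for C7-C6 at the transition state came out 0.29 Å too long. On the bond being given up, the forecast of 1.80 Å for C7-C5 came out 0.08 Å too long, which counts as a hit. On where the saddle point lies along the path, the blind forecast that the transition state would be early does not hold: the saddle point is central.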